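A: The forecaster thought of a four-centre cycloreversion the moment it saw the four-membered lactone ring.

B: What does that ring hold, as drawn?

A: The reactant is `C[C@@:9]1(C(F)(F)F)[CH2:3][C:6](=O)[O:8]1`. C9 carries a methyl group and a trifluoromethyl group, and it is bonded to C3 and O8. C3 is the methylene carbon between C9 and C6. C6 is the carbonyl carbon, and the ring closes from C6 through O8 back to C9.

B: And which bonds change in the step?

A: C3-C9 breaks and O8-C6 breaks. C3-C6 rises to a double bond in the ketene, and C9-O8 rises to a double bond in the ketone. The whole step is `C[C@@:9]1(C(F)(F)F)[CH2:3][C:6](=O)[O:8]1>>C[C:9](C(F)(F)F)=[O:8].O=[C:6]=[CH2:3]`.

B: So one fragment keeps C3 and C6, and the other keeps C9 and O8 with both substituent groups?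

A: Yes, and the carbonyl oxygen on C6 stays with the ketene.

B: What did the forecaster make of the barrier?

A: It reasoned that the four-centre geometry would force poor orbital overlap during the stretching of two strong sigma bonds. The forecaster judged the ketene and the ketone to be products of no special stability. It concluded that both points should weigh on the barrier.

B: And the transition state?

A: The forecaster pictured it about midway along the path. It guessed a length for each breaking bond. The forecaster reasoned that the acyl carbon-oxygen bond would stretch less because that bond would start shorter and stiffer.

B: Now the calculation. What kind of saddle point does it find?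

A: The optimised structure has a single imaginary frequency of 568i cm-1, and the path has a single stage.

B: Take the carbon-carbon bond. How far does it open?

A: The path opens with C3-C9 measuring 1.54 Å at the reactant end of the path and reaches C3-C9 measuring 2.12 Å at the transition state. The forecast of 2.15 Å for C3-C9 is 0.03 Å longer than the calculated value and counts as a hit.

B: And the carbon-oxygen bond of the ring?

A: Here the path opens with O8-C6 measuring 1.38 Å at the reactant end of the path and reaches O8-C6 measuring 1.93 Å at the transition state. The forecast of 1.90 Å for O8-C6 is 0.03 Å shorter than the calculated value and counts as a hit.

B: How does the motion at the saddle point divide between those two bonds?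

A: C3-C9 makes up 44% of the stretching of the two breaking bonds in the imaginary mode, and O8-C6 makes up 56% of the stretching of the two breaking bonds in the imaginary mode.

B: What does the fragmentation cost?

A: For the energies, what follows is free energy (harmonic, 1 atm) at ωB97X-D/def2-SVP on geometries from B3LYP-D3(BJ)/def2-SVP in the gas phase wherever nothing else is named, with each barrier counted from the reactant at its lowest located minimum. The separation into ketene and ketone carries a 20.6 kcal/mol reaction energy in free energy (harmonic, 1 atm) between the separate, relaxed molecules of the two sides at ωB97X-D/def2-SVP//B3LYP-D3(BJ)/def2-SVP in the gas phase.

B: And the climb to the saddle point?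

A: With the saddle point and the minima on both sides kept as optimised at B3LYP-D3(BJ)/def2-SVP, the barrier in free energy (harmonic, 1 atm) above the reactant at its lowest located minimum in the gas phase comes to 52.4 kcal/mol at B3LYP-D3(BJ)/def2-SVP, 58.4 kcal/mol at PBE0-D3(BJ)/def2-SVP, 55.1 kcal/mol at PBE0-D3(BJ)/def2-TZVP, 57.2 kcal/mol at ωB97X-D/6-311+G(d,p) and 60.7 kcal/mol at ωB97X-D/def2-SVP. The blind forecast of 50.0 kcal/mol for the barrier in free energy (harmonic, 1 atm) above the reactant at its lowest located minimum at ωB97X-D/def2-SVP//B3LYP-D3(BJ)/def2-SVP in the gas phase lies 10.7 kcal/mol under the calculated value.

B: What do the charges on the ring atoms do on the way?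

A: The charges are IAO charges and the bond orders are of Wiberg's kind, in the IAO basis, at B3LYP-D3(BJ)/def2-SVP. For the methylene carbon, the path has -0.33 e on C3 at the reactant end of the path and then -0.45 e on C3 at the transition state. The next pair is 0.19 e on C9 at the reactant end of the path and 0.32 e on C9 at the transition state. At the ring oxygen the pair is -0.36 e on O8 at the reactant end of the path and -0.47 e on O8 at the transition state. The acyl carbon has 0.53 e on C6 at the reactant end of the path and 0.50 e on C6 at the transition state.

B: And the bond orders at the saddle point?

A: The breaking bonds show a bond order of 0.39 for C3-C9 and a bond order of 0.33 for O8-C6. The two remaining ring bonds show a bond order of 1.35 for C3-C6 and a bond order of 1.38 for C9-O8. The bond order of O8-C6 at the transition state, 0.33, is smaller than that of C3-C9, 0.39.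

B: How far along the path does that place the structure?

A: C3-C9 has made 60% of its change in bond order at the transition state, and O8-C6 has made 68% of its change in bond order. The two breaking bonds have made 64% of their change in bond order on average, with a synchronicity of 0.94 at the transition state. The blind forecast that the transition state would be central does not hold: this is a late transition state.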